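`C[C@@H:8]([CH3:5])[Se@@:3](c1ccc(F)cc1)=[O:1]`

Selenium Se3 in `C[C@@H:8]([CH3:5])[Se@@:3](c1ccc(F)cc1)=[O:1]>>C[CH:8]=[CH2:5].Fc1ccc([Se:3][OH:1])cc1` carries three groups as drawn: the oxygen O1, a para-fluorophenyl ring, and an isopropyl group bonded through its methine carbon C8. As drawn, from left to right, this step is a selenoxide syn elimination.

The reactant `CC(C)[Se@](=O)c1ccc(F)cc1` is one molecule, an aryl isopropyl selenoxide, and O1 is its only oxygen. The line between Se3 and O1 is drawn double, O1 bears nothing else, and no formal charge is drawn on any atom on either side. C8 bears one hydrogen, Se3 and two methyl groups. One of these methyl groups has the carbon C5, and one of its three hydrogens is called H5 here; the other methyl group carries no label. The fluorine stands para to selenium on the aromatic ring, and neither that ring nor the fluorine has a label. The plain structure marks a configuration at selenium alone.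

The five named atoms make one connected chain in the drawing: H5 on C5, C5 on C8, C8 on Se3, Se3 on O1. H5 and O1 stand at its two ends. No second molecule appears on the left, and five bonds of this chain and its ends change. H5-O1 forms. H5-C5 breaks, and C8-Se3 breaks. C5-C8 rises to a double bond, and Se3-O1 drops to a single bond.

One molecule on the left gives two on the right. What is new in propene, `[CH2:5]=[CH:8]C`, is the carbon-carbon double bond between C5 and C8, with the unlabelled methyl group on C8; what is new in `[OH:1][Se:3]c1ccc(F)cc1` is the hydroxyl group on selenium, where Se3 bears O1 and the para-fluorophenyl ring, and O1 bears the former H5.

B3LYP-D3(BJ)/def2-SVP for energies, geometries and harmonic frequencies alike, an ideal gas at 298.15 K and 1 atm; in this class one molecule passes through the saddle point, and barriers count from the reactant at its lowest located minimum. The Gibbs free energy of activation is the electronic barrier plus the changes in zero-point energy and thermal enthalpy, plus the entropy term, which is minus the temperature times the change in entropy. In electronic energy 17.9 kcal/mol, in free energy 14.0 kcal/mol: this reaction's correction comes to -3.9 kcal/mol. One molecule keeps its translation and nearly all its rotation: the entropy term alone comes to -0.2 kcal/mol. 69 reactions counted for the class: a median correction of -3.6 kcal/mol, four in five between -4.3 kcal/mol and -3.0 kcal/mol; here it lies inside that range. What to try on a further reaction of the class: take off 3.6 kcal/mol, allow a margin of 0.7 kcal/mol; at least four cases in five stayed inside that. 17.9 kcal/mol less 3.6 kcal/mol leaves 14.3 kcal/mol; computed: 14.0 kcal/mol; the gap, 0.3 kcal/mol, lies inside the margin.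

How often such an estimate holds was counted on some computed cases of the class; for further cases it may hold less often.

On the same geometries the more reliable ωB97M-V/def2-TZVP gives this step an electronic barrier of 25.8 kcal/mol.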